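Where on its path does the saddle point of the step `[CH:6]#[CH:9].C[B:7](Cl)[Cl:4]>>C[B:7](Cl)/[CH:6]=[CH:9]\[Cl:4]` lie, and where does that place the step among others of its class?

The bonds to be made are C6-B7 and C9-Cl4, and the bond to be broken is B7-Cl4. As drawn, from left to right, this step is a haloboration of an alkyne, boron and the halogen adding to one side over four centres.

One partner is ethyne: C6 and C9 are joined by a triple bond, and each of these two carbons carries one hydrogen and nothing else. The two carbons are alike in the reactant, and the labels alone tell them apart. The other partner is dichloro(methyl)borane. Its boron atom, B7, bears three groups as drawn: a methyl group, the chlorine Cl4 and a second chlorine. Of the two chlorines, Cl4 is the one that changes partners. The second chlorine stays on B7, and the methyl group stays there too.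

Reading across the arrow, two bonds form and one breaks. The new bond C6-B7 joins boron to one end of the alkyne. The new bond C9-Cl4 joins the chlorine to the other end, and B7-Cl4 is lost. C6-C9 is drawn triple in ethyne and double in the product. The four atoms that change partners are C6, C9, B7 and Cl4. The bonds to the two hydrogens, to the methyl group and to the second chlorine are drawn alike on both sides.

In the product, C6 bears B7 and one hydrogen, while C9 bears Cl4 and one hydrogen. The drawing places B7 and Cl4 on the same side of the double bond. B7 again bears three groups: the methyl group, the second chlorine and the vinyl carbon C6. One chlorine on boron has thus been exchanged for a carbon, and the product is a borane with a chlorovinyl group on it.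

At B3LYP-D3(BJ)/def2-SVP in the gas phase: electronic energies, counted from the complex of the two partners; a bond's progress is the share made of its change in Wiberg bond order between the path's two ends. 20.7 kcal/mol is the barrier, -18.0 kcal/mol the reaction energy. At the saddle point C6-B7 measures 1.72 Å (bond order 0.62), C9-Cl4 measures 2.44 Å (bond order 0.25) and B7-Cl4 measures 1.97 Å (bond order 0.77). On the mean the three forming and breaking bonds have come 39% of their way at the saddle point; the 35 steps of its class computed alike show a median of 41%, eight of ten between 36% and 46%: this step lies inside that span. These steps split at their median reaction energy, -12.2 kcal/mol: the more downhill half has its saddle points at a median of 40%, the other half at 43%: in this class the bonds have come less far at the saddle points of the more downhill steps; this step is of the more downhill half. Its class beside two others computed alike, in the order of their median reaction energies; each gives that median and the median of how far the bonds have come at the saddle points: 108 steps of the kind a 1,5-electrocyclisation of an N-vinyl nitrile imine: -39.9 kcal/mol, 26%; this step's own class, 35 steps: -12.2 kcal/mol, 41%; 220 steps of the kind an ester pyrolysis (syn elimination of an acid from a carboxylic or carbonic ester): +8.8 kcal/mol, 53%. Eight of ten or more of the steps of this step's class keep within 5 points of its median; allow for as much on a next step of the class; less far the more downhill that next step is. At the more reliable ωB97M-V/def2-TZVP the median reaction energy for the 1,5-electrocyclisation of an N-vinyl nitrile imine would be about -51 kcal/mol in place of -39.9 kcal/mol.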